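What has to happen to the bonds in `O=C[C:5](CCC/[CH:1]=[CH:3]/[CH:8]=[CH2:4])=[CH2:2]>>O=C[C@:5]12CCC[C@@H:1]1[CH:3]=[CH:8][CH2:4][CH2:2]2`, and how high is the barrier?

Two new bonds have to be made: C4-C2 forms, and C1-C5 forms. No bond has to break outright, but four bonds change their order. C2-C5 drops to a single bond, C4-C8 drops to a single bond, and C3-C1 drops to a single bond. C8-C3 rises to a double bond.

Now walk along the reactant to see how those atoms are placed. The chain begins at the terminal methylene carbon C4, which is double-bonded to C8. C8 is singly bonded to C3, and C3 is double-bonded to C1, so C1, C3, C8 and C4 make up a diene. From C1, three methylene groups run to C5. C5 carries a formyl group and is double-bonded to the methylene carbon C2, so C5 and C2 are the two-carbon unit that the diene takes up. Both units belong to one molecule, and the step is an intramolecular Diels-Alder reaction: each end of the diene bonds to one end of that unit, C4 to C2 and C1 to C5.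

Next, trace the rings in the product. A six-membered ring runs from C5 through C1, C3, C8, C4 and C2 and back to C5, and its one double bond is C8-C3. A five-membered ring holds C1, C5 and the three methylene carbons of the old chain, and the two rings share C1-C5. C5 now has four carbon neighbours, one of them the formyl carbon, and C1 keeps its hydrogen. The formyl group itself is the same on both sides of the arrow.

All of this belongs to one step with one saddle point, and that saddle point is what we can now put a height on.

No structure was relaxed in a solvent: each number there rests on single points at the gas-phase geometries and is set against the gas phase; energies are electronic, at B3LYP-D3(BJ)/def2-SVP, the barrier counted from the minimum at the reactant end of the path; 0.5 kcal/mol or less counts as about the same.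

The calculation arrives at a barrier of 18.9 kcal/mol in the gas phase.

With the conductor-like model, acetonitrile lowers the barrier by 0.3 kcal/mol; toluene lowers it by 0.1 kcal/mol: both count as about the same as in the gas phase.

With SMD, acetonitrile lowers the barrier by 0.7 kcal/mol; toluene lowers it by 0.4 kcal/mol: the second counts as about the same as in the gas phase.

Which of the two continuum models is used, the conductor-like one or SMD, moves the barrier by no more than 0.5 kcal/mol for either solvent.

By charge is meant the IAO charge.

The labelled atoms are the six carbons C1, C2, C3, C4, C5 and C8 of the new six-membered ring as drawn, and at them C4-C2 and C1-C5 form, C8-C3 rises to a double bond, and C2-C5, C4-C8 and C3-C1 drop to single bonds.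

Signs aside, the labelled atoms bear about as much charge at the transition state as at the reactant end of the path.

Of every 100 steps computed alike whose labelled atoms bear about as much charge, signs aside, at the transition state, acetonitrile in the conductor-like model lowers the barrier in 51, leaves it about the same in 33 and raises it in 16: this step is one of the 33 with about the same barrier; in SMD acetonitrile lowers this step's barrier.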